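`COC(=O)[C:3](C#N)=[N+:8]=[N-:4].O=C[CH:7]=[CH2:9]`

Let us draw the ring in which the bonds change: C3, N8, N4, C7 and C9, five reacting atoms that close into a ring at the saddle point. Three of them come from the diazo compound `COC(=O)[C:3](C#N)=[N+:8]=[N-:4]`, where C3 carries the methyl ester group and the cyano group and N4 is the terminal nitrogen. The other two are the alkene carbons of `O=C[CH:7]=[CH2:9]`: C7 bears the aldehyde group and C9 is the methylene end. Going to `COC(=O)[C@@:3]1(C#N)[N:8]=[N:4][C@H:7](C=O)[CH2:9]1`, two bonds form. C3-C9 forms between the diazo carbon and the methylene end. N4-C7 forms between the terminal nitrogen and the carbon next to the aldehyde. Inside the partners, C3-N8 drops to a single bond, and C9-C7 drops to a single bond as well. In the drawn product the nitrogen-nitrogen double bond stays in the ring, and C3 and C7 are both stereocentres.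

Now we need energies, and we fix our convention here: the level is B3LYP-D3(BJ)/def2-SVP in the gas phase and the energies are given in electronic energy, unless something else is named; a barrier is counted from the separated molecules. The saddle point and the minima on both sides are optimised at that level alone, and the two other levels are single points on those structures. How does the barrier of this one step differ when we change the level? What does each of the two other levels do to it?

We take the shifts one level at a time. For the single point we write on the left of the board, set against B3LYP-D3(BJ)/def2-SVP, M06-2X/6-31G(d)//B3LYP-D3(BJ)/def2-SVP raises the barrier, counted from the separated molecules, by 2.1 kcal/mol, both in electronic energy in the gas phase. For the one on the right, set against B3LYP-D3(BJ)/def2-SVP, ωB97M-V/def2-TZVP//B3LYP-D3(BJ)/def2-SVP raises the barrier, counted from the separated molecules, by 4.6 kcal/mol, both in electronic energy in the gas phase.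

With the shifts on the board, we write the barriers themselves beneath them in the same order of levels: keeping the structures of the saddle point and of the minima on both sides as B3LYP-D3(BJ)/def2-SVP gave them, the barrier in electronic energy above the separated molecules in the gas phase is 14.1 kcal/mol at B3LYP-D3(BJ)/def2-SVP, 16.2 kcal/mol at M06-2X/6-31G(d) and 18.7 kcal/mol at ωB97M-V/def2-TZVP.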